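`CC[N+:5](=[CH2:8])[B-:4](F)(F)[CH2:2]/[CH:3]=[CH:1]/C`

Student: How high is the barrier of this step, given that one saddle point can be quoted as several different numbers?

Tutor: Start with the ring of six atoms in which the bonds change: C1, C3, C2, B4, N5 and C8. Here is the step as drawn: `CC[N+:5](=[CH2:8])[B-:4](F)(F)[CH2:2]/[CH:3]=[CH:1]/C>>CC[N:5]([CH2:8][C@H:1](C)[CH:3]=[CH2:2])[B:4](F)F`. The step drawn here, read from left to right, is a transfer of the allyl group from boron to the imine carbon within the adduct of an allylborane with an imine, over a ring of six, giving an aminoborane.

Read the left side atom by atom. B4 carries two fluorines, a formal negative charge and the chain through C2, while N5 carries an ethyl group, a formal positive charge and a double bond to C8. C3 and C1 share a carbon-carbon double bond, and C1 also bears a methyl group. On the right side, C1-C8 forms and C2-B4 breaks. C1-C3 drops to a single bond, C3-C2 rises to a double bond, and N5-C8 drops to a single bond. Both formal charges are gone. The reacting atoms lie as a boat at the saddle point.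

So the questions are these. How high does that saddle point stand over the reactant? What happens to the number as the kind of energy changes? And from where is it counted?

We need a convention before any number: the level is ωB97M-V/def2-TZVP//B3LYP-D3(BJ)/def2-SVP in the gas phase, the energies are given in electronic energy and a barrier is counted from the reactant at its lowest located minimum, unless something else is named. In those terms the step faces a 15.7 kcal/mol barrier in electronic energy above the reactant at its lowest located minimum at ωB97M-V/def2-TZVP//B3LYP-D3(BJ)/def2-SVP in the gas phase.

Now go from one kind of energy to the next. Zero-point energy comes in, and the step shows a 15.8 kcal/mol barrier in electronic energy with zero-point energy above the reactant at its lowest located minimum at ωB97M-V/def2-TZVP//B3LYP-D3(BJ)/def2-SVP in the gas phase. Enthalpy brings a 15.1 kcal/mol barrier in enthalpy above the reactant at its lowest located minimum at ωB97M-V/def2-TZVP//B3LYP-D3(BJ)/def2-SVP in the gas phase. Free energy brings a 17.5 kcal/mol barrier in free energy (harmonic, 1 atm) above the reactant at its lowest located minimum at ωB97M-V/def2-TZVP//B3LYP-D3(BJ)/def2-SVP in the gas phase. The treatment of the low modes brings a 16.9 kcal/mol barrier in free energy (low modes after Grimme, 1 atm) above the reactant at its lowest located minimum at ωB97M-V/def2-TZVP//B3LYP-D3(BJ)/def2-SVP in the gas phase.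

One more choice remains. The standard state of a free energy for dissolved species is the reference concentration to which the free energy of every species is referred. With that reference in place, the calculation has a 17.5 kcal/mol barrier in free energy (harmonic, 1 M) above the reactant at its lowest located minimum at ωB97M-V/def2-TZVP//B3LYP-D3(BJ)/def2-SVP in the gas phase, and beside it stands a 16.9 kcal/mol barrier in free energy (low modes after Grimme, 1 M) above the reactant at its lowest located minimum at ωB97M-V/def2-TZVP//B3LYP-D3(BJ)/def2-SVP in the gas phase.

Now the starting point of the count. This step has one reacting molecule, so there are no separated partners to count from. Every barrier so far starts from the reactant at its lowest located minimum. The minimum at the reactant end of the path is a starting point of its own. From there, the climb to the saddle point comes out as a 15.7 kcal/mol barrier in electronic energy above the minimum at the reactant end of the path at ωB97M-V/def2-TZVP//B3LYP-D3(BJ)/def2-SVP in the gas phase.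

Where does the step lead? The step has a -22.9 kcal/mol reaction energy in electronic energy between the minima at the two ends of the path at B3LYP-D3(BJ)/def2-SVP in the gas phase. The path shows a -24.7 kcal/mol reaction energy in electronic energy between the minima at the two ends of the path at ωB97M-V/def2-TZVP//B3LYP-D3(BJ)/def2-SVP in the gas phase.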